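In the labelled reaction `CC(C)[C:7]1=[C:4](C)[CH2:8][S:3](=O)(=O)[CH2:1]1>>CC(C)[C:7]([C:4](C)=[CH2:8])=[CH2:1].O=[S:3]=O`, an isopropyl group sits on C7 and a methyl group on C4, the two carbons of the ring double bond. The step drawn here, read from left to right, is a cheletropic loss of sulfur dioxide from a 3-sulfolene to a diene. The reactant is a neutral ring of five atoms, with S3, C1, C7, C4 and C8 in that sequence around it. S3 bears two oxygen atoms, each drawn with a double bond, and is joined by single bonds to the methylene carbons C1 and C8. C1 stands next to C7, the carbon with the isopropyl group, and C8 stands next to C4, the carbon with the methyl group, so the two sides of the ring differ by the group on the alkene carbon. C7 and C4 each have three neighbours and carry no hydrogen, while C1 and C8 each carry two hydrogens. The isopropyl group is attached through its branching carbon, which carries one hydrogen and two methyl groups. Two bonds break: C1-S3 and C8-S3, the single bonds that tie sulfur into the ring. C1-C7 rises to a double bond, C4-C8 rises to a double bond, and C7-C4 drops to a single bond. Every change among the carbons lies along the chain C1, C7, C4, C8. The oxygen atoms and the isopropyl and methyl groups stay outside these changes, and all carbon-hydrogen bonds stay as drawn. The products are sulfur dioxide `O=[S:3]=O`, with S3 bonded to its two oxygen atoms alone, and the open-chain diene `[CH2:8]=[C:4](C)[C:7](=[CH2:1])C(C)C`, whose new double bonds end in the methylene carbons C1 and C8.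

Counted from the reactant at its lowest located minimum: electronic energies, gas phase, geometries from B3LYP-D3(BJ)/def2-SVP throughout. +2.2 kcal/mol: by so much this step's barrier moves from M06-2X/def2-TZVP, 33.6 kcal/mol, to ωB97M-V/def2-TZVP, 35.8 kcal/mol. The class's own record, 477 steps computed alike: a median move of +2.1 kcal/mol, eight of ten from +1.7 kcal/mol to +2.7 kcal/mol: this step lies inside that span. What to allow for on a next step of this class computed alike: 0.6 kcal/mol around the barrier at M06-2X/def2-TZVP with the class's median added, as in eight of ten or more of these steps. Held against this step: the sum, 35.7 kcal/mol, lies 0.1 kcal/mol from the barrier at ωB97M-V/def2-TZVP, 35.8 kcal/mol: inside the allowance.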